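The question: for the step `O=c1o[cH:3][cH:4][cH:5][cH:9]1.C1CC1[C:8]#[CH:6]>>O=C1O[C@@H:3]2[CH:4]=[CH:5][C@H:9]1[C:8](C1CC1)=[CH:6]2`, which bonds change, what does the transition state look like, and how high is the barrier?

C3 is bonded to the ring oxygen, and C9 stands next to the ring carbonyl carbon. On the other molecule, C8 carries the cyclopropyl group, while C6 carries a hydrogen and no further group. As drawn, from left to right, this step is a Diels-Alder reaction of a 2-pyrone with an alkyne. Partner A is `O=c1[cH:9][cH:5][cH:4][cH:3]o1`, which bears C3, C4, C5 and C9, and partner B is `[CH:6]#[C:8]C1CC1`, which bears C6 and C8. The drawn ring of partner A has six atoms, one of them oxygen. Two bonds form, C9-C8 and C3-C6, and no bond breaks as drawn. In the ring, C4-C3 and C9-C5 each drop to a single bond, and C5-C4 rises to a double bond. C8-C6 ends as the double bond of the new bridge. The ester group stays in the product as the second bridge between C3 and C9. What remains open is the geometry at the saddle point, the height of the climb and the place where the step ends.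

The saddle point shows lengths of 2.38 Å for C9-C8 and 2.09 Å for C3-C6 at the transition state. The bond orders are of Wiberg's kind, in the IAO basis and the charges are IAO charges, at B3LYP-D3(BJ)/def2-SVP. How far has each new bond come? C9-C8 has covered 27% of the way to its product bond order at the transition state, and C3-C6 has covered 41% of the way to its product bond order. On average the two forming bonds stand at 34% of their change in bond order. The optimised structure carries a synchronicity of 0.80 at the transition state. And the bonds of the two partners themselves? The ring of partner A has a C5-C4 bond order of 1.46 at the transition state, a C4-C3 bond order of 1.34 and a C9-C5 bond order of 1.42. Partner B has a C8-C6 bond order of 2.41. As for the whole path, along the path the bonds change in one stage. Where does the saddle point lie between the two ends? This is an early transition state.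

How high is the climb to this point? What follows is electronic energy at B3LYP-D3(BJ)/def2-TZVP on geometries from B3LYP-D3(BJ)/def2-SVP in the gas phase wherever nothing else is named, with each barrier counted from the complex of the two partners. The calculation gives a barrier above the complex of the two partners, in electronic energy at B3LYP-D3(BJ)/def2-TZVP//B3LYP-D3(BJ)/def2-SVP in the gas phase that comes to 27.7 kcal/mol.

What does it cost to bend each partner into its shape at the saddle point? The electronic distortion energy of partner A at B3LYP-D3(BJ)/def2-SVP in the gas phase, 21.3 kcal/mol, is larger than that of partner B, 13.5 kcal/mol. Next comes an electronic interaction energy of -15.3 kcal/mol between the two distorted partners at the transition state at B3LYP-D3(BJ)/def2-SVP in the gas phase.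

Which partner gives electrons across the forming bonds? Among the frontier orbitals, the gap from the HOMO of partner B to the LUMO of partner A at B3LYP-D3(BJ)/def2-SVP, 4.9 eV, is smaller than the gap from the HOMO of partner A to the LUMO of partner B at B3LYP-D3(BJ)/def2-SVP, 7.6 eV.

Where does the step end? The calculation closes the path with a reaction energy of -24.4 kcal/mol between the minima at the two ends of the path, in electronic energy at B3LYP-D3(BJ)/def2-TZVP//B3LYP-D3(BJ)/def2-SVP in the gas phase. With the geometries unchanged, a better level, ωB97M-V/def2-TZVP, gives this step a reaction energy of -33.4 kcal/mol.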